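The bonds to make in `COC(=O)C[N:4]=[N+:9]=[N-:5].Clc1cccc([C:1]#[N:6])c1>>COC(=O)C[n:4]1[n:9][n:5][n:6][c:1]1-c1cccc(Cl)c1` are N4-C1 and N5-N6, and no atom leaves. N4-N9 and N9-N5 are drawn double in the azide, and C1-N6 is drawn triple in the cyano group; all three stay as bonds of the drawn product ring. N4 carries the methylene with the ester group, and N9 and N5 carry the formal plus and minus charges of the azide. C1 carries the chlorophenyl ring, with the chlorine and the cyano group meta to each other. Closing N4-C1 and N5-N6 links the two end nitrogens of the azide to the two atoms of the cyano group, and the product holds a ring of five atoms with no formal charge left.

The step drawn here, read from left to right, is a 1,3-dipolar cycloaddition of an organic azide to a cyano group.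

The geometry comes from B3LYP-D3(BJ)/def2-SVP: the saddle point and the minima on both sides were optimised there, and every other level below is a single point on those geometries. At the saddle point N4, N9, N5, N6 and C1, the reacting atoms, form a ring of five atoms. Open questions for later me: what barrier does the geometry's own level give? What do the two other levels give for this saddle point? And how far does each stand from the geometry's own number?

Convention for everything below: unless something else is named, an energy here is an electronic energy at B3LYP-D3(BJ)/def2-SVP in the gas phase and a barrier is counted from the separated molecules.

For this saddle point the calculation gives a barrier of 18.4 kcal/mol at B3LYP-D3(BJ)/def2-SVP in the gas phase, in electronic energy, above the separated molecules. Next comes a barrier of 28.4 kcal/mol at B3LYP/6-31G(d)//B3LYP-D3(BJ)/def2-SVP in the gas phase, in electronic energy, above the separated molecules. The third entry in these notes is a barrier of 23.8 kcal/mol at B3LYP-D3(BJ)/def2-TZVP//B3LYP-D3(BJ)/def2-SVP in the gas phase, in electronic energy, above the separated molecules.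

Now the two ends of the step, with the levels in the same order. The drawn reaction comes out with a -33.4 kcal/mol reaction energy at B3LYP-D3(BJ)/def2-SVP in the gas phase, in electronic energy, between the separate, relaxed molecules of the two sides. Next to it I note a -24.5 kcal/mol reaction energy at B3LYP/6-31G(d)//B3LYP-D3(BJ)/def2-SVP in the gas phase, in electronic energy, between the separate, relaxed molecules of the two sides. The last of the three entries is a -25.1 kcal/mol reaction energy at B3LYP-D3(BJ)/def2-TZVP//B3LYP-D3(BJ)/def2-SVP in the gas phase, in electronic energy, between the separate, relaxed molecules of the two sides.

Finally the shifts against the level where the geometry was found, again in the same order. Going from B3LYP-D3(BJ)/def2-SVP to B3LYP/6-31G(d)//B3LYP-D3(BJ)/def2-SVP, in electronic energy in the gas phase, raises the barrier, counted from the separated molecules, by 10.0 kcal/mol. For the other single point, going from B3LYP-D3(BJ)/def2-SVP to B3LYP-D3(BJ)/def2-TZVP//B3LYP-D3(BJ)/def2-SVP, in electronic energy in the gas phase, raises the barrier, counted from the separated molecules, by 5.4 kcal/mol.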